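`C[CH:1]=[O:3].N/[CH:8]=[CH:4]/O`

Study note. The ring of atoms in which the bonds change is, at the saddle point, C1, O3, C4 and C8, four atoms in all, and the reaction as drawn is `C[CH:1]=[O:3].N/[CH:8]=[CH:4]/O>>C[CH:1]1[O:3][CH:4](O)[CH:8]1N`. The class of this step gathers steps that start from two molecules, drawn from a public data set and recomputed at one level, in each of which, as here, a carbon-carbon bond forms, a carbon-oxygen bond forms, a carbon-carbon double bond becomes a single bond and a carbon-oxygen double bond becomes a single bond. Of a structure only the changing bonds, and which of them have an atom in common, decide on membership; 10 non-hydrogen atoms is the largest member's size.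

Take the two molecules in turn. The first, `C[CH:1]=[O:3]`, is acetaldehyde: C1 is the aldehyde carbon, and it carries a methyl group, a hydrogen and the double bond to O3. The second, `N/[CH:8]=[CH:4]/O`, is a two-carbon alkene with a heteroatom on each end: C8 carries an amino group and a hydrogen, C4 carries a hydroxyl group and a hydrogen, and the two carbons share a double bond. Reading the labels across the two structures, the aldehyde carbon C1 pairs with the amino-bearing C8, and the aldehyde oxygen O3 pairs with the hydroxyl-bearing C4. C1-C8 forms. O3-C4 forms. C4-C8 drops to a single bond, and C1-O3 drops to a single bond. The product, `C[CH:1]1[O:3][CH:4](O)[CH:8]1N`, is an oxetane, and that ring is what is new: C1 now bears the methyl group beside O3 and C8, C8 bears the amino group beside C1 and C4, and C4 bears both the hydroxyl group and the ring oxygen O3.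

Measured from the separated molecules, the two barriers share one level, B3LYP-D3(BJ)/def2-SVP, which also gave geometries and harmonic frequencies; each gas counts as ideal, 1 atm, 298.15 K; in this class two molecules meet at the saddle point. A Gibbs free energy of activation adds to the electronic barrier the changes in zero-point energy, thermal enthalpy and, times minus the temperature, entropy. This step's barrier: 41.1 kcal/mol in electronic energy, 55.2 kcal/mol in free energy; the correction is +14.1 kcal/mol. Taken alone the entropy term amounts to +13.5 kcal/mol; joining two freely moving molecules into one unit at the saddle point trades translation and rotation for vibration. +13.7 kcal/mol is the median correction over 181 of the class's steps, and +12.1 kcal/mol to +15.3 kcal/mol holds four in five of them; the step told here lies inside that range. A margin of 1.6 kcal/mol around the electronic barrier plus 13.7 kcal/mol took in at least four in five of these steps: keep it for a further step. 41.1 kcal/mol plus 13.7 kcal/mol makes 54.8 kcal/mol; computed: 55.2 kcal/mol; the gap, 0.4 kcal/mol, lies inside the margin.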